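A: Start with the ring as drawn, `[H]/N=[C:5]1\[O:4][CH2:2][C:6]1(C)C`. It has four members: C2, O4, C5 and C6. C2 is a methylene carbon bonded to O4. C5 carries the exocyclic imine nitrogen and sits between O4 and C6. C6 is quaternary, with two methyl groups.

B: And the products?

A: `[CH2:2]=[C:6](C)C` and `N=[C:5]=[O:4]`. C6-C5 breaks and C2-O4 breaks. C6-C2 rises to a double bond, and O4-C5 rises to a double bond as well. The reacting atoms form a ring of four atoms at the transition state.

B: What would someone say from the structures alone?

A: The forecaster reasoned that stretching C2-O4 would let the oxygen lone pair push toward the imine carbon. It thought that C6-C5 would be the more tightly bound of the two. The forecaster expected C2-O4 to change before C6-C5, and it pictured the path as running in two stages.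

B: Where did it put the saddle point?

A: The forecaster expected a central transition state, with one bond mostly gone and the other still largely intact. It also guessed a barrier of the size it thought usual for splitting a four-membered ring, and it assumed that the imine nitrogen would not change that.

B: Then on to the computed path. Conventions, please.

A: For the energies, the level is B3LYP-D3(BJ)/def2-SVP in the gas phase and the energies are given in electronic energy, unless something else is named; a barrier is counted from the minimum at the reactant end of the path. For the bonds, the bond orders are of Wiberg's kind, in the IAO basis and the charges are IAO charges.

B: Show me the two breaking bonds near the reactant end.

A: 5% into the stretch of the path in which the bonds change, the electronic energy at B3LYP-D3(BJ)/def2-SVP in the gas phase stands at 16.0 kcal/mol above the minimum at the reactant end of the path; C6-C5 is 1.53 Å long (bond order 0.91), C2-O4 is 1.73 Å long (0.83).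

B: Where along that stretch is the top?

A: In the calculation, the transition state lies at 56% of the stretch of the path in which the bonds change.

B: What does that say about its position?

A: The blind forecast that the transition state would be central does not hold: judged by how far the bond changes have come, the transition state is late.

B: How do the two breaking bonds stand at that point?

A: At the transition state, C2-O4 is further along than C6-C5.

B: Now the sequence along the whole path.

A: The blind forecast that C2-O4 would change before C6-C5 along the path has the numbers leaning for it: they put C2-O4 ahead, though not by enough on every measure for a firm call.

B: Is there any division of the path?

A: On its shape, the forecast that the path would run in two stages does not hold: the path has a single stage.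

B: How high is the top?

A: The path passes over a 52.0 kcal/mol barrier in electronic energy above the minimum at the reactant end of the path at B3LYP-D3(BJ)/def2-SVP in the gas phase.

B: Do you have a second level on the same geometry?

A: Yes, there the calculation finds a 55.6 kcal/mol barrier in electronic energy above the minimum at the reactant end of the path at ωB97M-V/def2-TZVP//B3LYP-D3(BJ)/def2-SVP in the gas phase.

B: And against the number given in advance?

A: The blind forecast of 38.0 kcal/mol for the barrier in electronic energy above the minimum at the reactant end of the path at B3LYP-D3(BJ)/def2-SVP in the gas phase was 14.0 kcal/mol too low.

B: Finish at the product end. Look at the same two distances once the fragments are nearly separate.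

A: 97% into the stretch of the path in which the bonds change, the electronic energy at B3LYP-D3(BJ)/def2-SVP in the gas phase stands at 25.6 kcal/mol above the minimum at the reactant end of the path; C6-C5 is 2.24 Å long (bond order 0.09), C2-O4 is 2.33 Å long (0.02).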